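Let us start with what the two paths share, and that is everything on the left of the arrow. On the board we write the azide `N#Cc1ccc([N:7]=[N+:1]=[N-:2])cc1` and its partner `C1C[CH:5]=[CH:3]O1`. The azide is a chain of three nitrogens on a benzene ring: N7 is attached to the ring, N1 stands in the middle and N2 is at the end, and a cyano group sits para to N7. The partner is a five-membered ring with one oxygen and one carbon-carbon double bond. C3 and C5 are the two doubly bonded carbons: C3 carries the ring oxygen, and C5 carries a methylene group.

Two bonds form on either path, one at each end of the azide chain, and each takes one of the two alkene carbons. C3-C5 drops to a single bond, and N7-N1 drops to a single bond too. Each product carries a five-membered ring of three nitrogens and two carbons, fused to the oxygen ring. On both paths the reacting atoms form a ring of five atoms at the transition state.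

The fork is a matter of which nitrogen meets which carbon. We draw path 2 as `N#Cc1ccc([N:7]=[N+:1]=[N-:2])cc1.C1C[CH:5]=[CH:3]O1>>N#Cc1ccc([N:7]2[N:1]=[N:2][C@H:5]3CCO[C@@H:3]23)cc1`: here N7-C3 forms and N2-C5 forms, which puts N7 on the carbon that carries the oxygen. Path 1 is `N#Cc1ccc([N:7]=[N+:1]=[N-:2])cc1.C1C[CH:5]=[CH:3]O1>>N#Cc1ccc([N:7]2[N:1]=[N:2][C@H:3]3OCC[C@@H:5]23)cc1`: here N7-C5 forms and N2-C3 forms, which puts N2 on that carbon.

Three questions go up on the board. How far has each new bond come at each saddle point? How high is each barrier? And what differs in the charges on the reacting atoms?

One note on our vocabulary: the charges are IAO charges and the bond orders are of Wiberg's kind, in the IAO basis, at B3LYP-D3(BJ)/def2-SVP. We take path 2 to begin with. In the calculation, N7-C3 has made 20% of its change in bond order at the transition state of path 2, and N2-C5 has made 39% of its change in bond order. Which of these two has come further on this path? N2-C5 is further along than N7-C3 at the transition state of path 2. Now we turn to path 1. Here N7-C5 has made 31% of its change in bond order at the transition state of path 1, and N2-C3 has made 36% of its change in bond order. Where do the two saddle points stand along their paths? The transition state is early in both paths.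

Now for the heights, and we agree on one convention: unless the sentence names something else, read every energy as electronic energy at ωB97M-V/def2-TZVP on geometries from B3LYP-D3(BJ)/def2-SVP in the gas phase and every barrier as measured from the separated molecules. We put the two saddle points on a single diagram, and from path 2 to path 1 the barrier in electronic energy above the separated molecules at ωB97M-V/def2-TZVP//B3LYP-D3(BJ)/def2-SVP in the gas phase goes up by 4.7 kcal/mol, from 14.9 kcal/mol to 19.6 kcal/mol. With both numbers on the board, path 2 is favoured over path 1, of the paths computed. A second look at the same two saddle points brings numbers of its own: the barrier in electronic energy above the separated molecules at B3LYP-D3(BJ)/def2-SVP in the gas phase on path 1, 12.8 kcal/mol, is higher than that on path 2, 7.7 kcal/mol.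

Then come the two products, `N#Cc1ccc(N2N=N[C@H]3CCO[C@H]32)cc1` from path 2 and `N#Cc1ccc(N2N=N[C@H]3OCC[C@H]32)cc1` from path 1. How do their reaction energies compare? The reaction energy in electronic energy between the separate, relaxed molecules of the two sides at ωB97M-V/def2-TZVP//B3LYP-D3(BJ)/def2-SVP in the gas phase on path 1, -34.8 kcal/mol, is higher than that on path 2, -38.3 kcal/mol.

That brings us back to the third question, the charges at the saddle points. We begin at the end of the azide chain, with N2: the charge on N2 at the transition state of path 2, -0.16 e, and that at the transition state of path 1, -0.16 e, are about the same. On the two alkene carbons of path 2 we find a charge of 0.12 e on C3 at the transition state of path 2 and a charge of -0.19 e on C5. At the saddle point of path 1 we find a charge of 0.06 e on C3 at the transition state of path 1 and a charge of -0.15 e on C5. What about N7, the nitrogen attached to the benzene ring? The charge on N7 at the transition state of path 2, -0.24 e, is more negative than that at the transition state of path 1, -0.19 e. Does the charge on N7 at the transition state go along with the barrier in this pair? In this pair the lower barrier in electronic energy above the separated molecules at ωB97M-V/def2-TZVP//B3LYP-D3(BJ)/def2-SVP in the gas phase goes with the more negative charge on N7 at the transition state.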